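Notes to self on the shift of the carboxyl carbon in `C=NOC(=O)O`, going to `O=NCC(=O)O`. What the forecaster could see: the two structures, the list of bonds that change, the level and the medium. What it could not see: any number from the calculation.

The drawn structures first. With labels the step is `O=[C:5](O)[O:4][N:7]=[CH2:3]>>O=[C:5](O)[CH2:3][N:7]=[O:4]`. C5 is the carboxyl carbon and carries a carbonyl oxygen and a hydroxyl group. In the starting material it is bonded to O4, O4 to N7, and N7 is doubly bonded to the methylene carbon C3. In the product C5 is bonded to C3. So C5-O4 breaks and C5-C3 forms. O4-N7 rises to a double bond. C3-N7 drops to a single bond. The reacting atoms C5, O4, N7 and C3 form a ring of four atoms at the transition state.

Now the forecast. The forecaster reasoned that a four-centre shift of a trigonal acyl carbon should have poor orbital overlap and an awkward set of angles, so the barrier was expected to be high. It thought that the oxygens on the migrating carbon could stabilise partial positive or radical character there, and that the nitrogen next to the leaving oxygen should weaken the breaking bond. The forecaster judged this help to be limited. It reasoned that neither end of the new bond would be nucleophilic or electrophilic enough for an ionic route through an intermediate. On the place of the transition state, the forecaster argued that one bond breaks while another of comparable strength forms, that the overall energy change should be slight, and that the saddle point should therefore lie about midway. It expected both changing bonds to be stretched there, with the breaking bond stretched somewhat less in absolute terms.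

On to the computed path: the path runs in one stage. For the geometry I start from the ends, which have C5-O4 at 1.35 Å at the reactant end of the path and C5-C3 at 1.51 Å at the product end of the path. The optimised saddle point has C5-C3 at 2.02 Å at the transition state. The forecast of 2.05 Å for C5-C3 came out 0.03 Å too long, which counts as a hit. The other side of the ring has C5-O4 at 1.80 Å. On that bond, the forecast of 1.95 Å for C5-O4 came out 0.15 Å too long, which counts as a hit.

Next question: how far along is each bond? A convention for what comes now: by bond order is meant the Wiberg bond order in the IAO basis, by charge the IAO charge. In the calculation C5-C3 has made 44% of its change in bond order at the transition state, and C5-O4 has made 55% of its change in bond order. Averaging is done for me: on average the two forming and breaking bonds stand at 49% of their change in bond order. Position of the saddle point: the blind forecast that the transition state would be central holds: this is a central transition state.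

Finally the energies, with the convention noted once: the level is B3LYP-D3(BJ)/def2-SVP in the gas phase and the energies are given in electronic energy, unless something else is named; a barrier is counted from the minimum at the reactant end of the path. The two ends of the path are separated by a reaction energy in electronic energy between the minima at the two ends of the path at B3LYP-D3(BJ)/def2-SVP in the gas phase that comes to 12.5 kcal/mol. At this level the overall energy change is larger than the slight one that the forecaster expected. The climb to the four-membered ring comes out as a barrier of 66.5 kcal/mol in electronic energy above the minimum at the reactant end of the path at B3LYP-D3(BJ)/def2-SVP in the gas phase. As for the height, the blind forecast of 45.0 kcal/mol for the barrier in electronic energy above the minimum at the reactant end of the path at B3LYP-D3(BJ)/def2-SVP in the gas phase came out 21.5 kcal/mol too low.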